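`CS(=O)(=O)[N:5]=[N+:8]=[N-:7].CC/[CH:6]=[CH:9]\C`

Notes, ring first: five atoms take part, N5, N8 and N7 of the azide chain and C6 and C9 of the alkene. The reaction as drawn: `CS(=O)(=O)[N:5]=[N+:8]=[N-:7].CC/[CH:6]=[CH:9]\C>>CC[C@H:6]1[N:7]=[N:8][N:5](S(C)(=O)=O)[C@H:9]1C`.

As drawn, from left to right, this step is a 1,3-dipolar cycloaddition of an azide to an alkene.

Reading the left side: N5 carries the sulfonyl group, N8 in the middle of the chain has the formal plus charge, and N7 at the tip has the formal minus charge. On the alkene, C6 bears the ethyl group and C9 the methyl group, and each of these two carbons keeps one hydrogen.

Reading the right side: two bonds form, N5-C9 and N7-C6, so the nitrogen with the sulfonyl group ends up joined to the carbon with the methyl group, and the tip nitrogen to the carbon with the ethyl group. C9-C6 drops to a single bond, and so does N5-N8. N8 and N7 are drawn doubly bonded on both sides of the arrow. C6 and C9 are stereocentres in the drawn product. Nothing leaves: all three nitrogens of the azide stand in the product ring. The sulfonyl group, the ethyl group and the methyl group come through the arrow as they went in.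

Now the path, taken from the reactant end onward. The setting, unless another is named: electronic energy, B3LYP-D3(BJ)/def2-SVP, the gas phase, with a barrier measured from the complex of the two partners. By bond order is meant the Wiberg bond order in the IAO basis. Along the path the bonds change in one stage.

Where does the transition state lie? The transition state lies at 40% of the stretch of the path in which the bonds change. The atoms to look at there are N5 and C9 on one side, N7 and C6 on the other. 40% of the way along the stretch of the path in which the bonds change, the electronic energy at B3LYP-D3(BJ)/def2-SVP in the gas phase lies 19.4 kcal/mol above the complex of the two partners; N5-C9 measures 2.25 Å (bond order 0.27), N7-C6 measures 2.14 Å (0.36).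

How high is the barrier? The path itself has a barrier of 19.4 kcal/mol at B3LYP-D3(BJ)/def2-SVP in the gas phase, in electronic energy, above the complex of the two partners. Beside it stands a barrier of 23.0 kcal/mol at ωB97M-V/def2-TZVP//B3LYP-D3(BJ)/def2-SVP in the gas phase, in electronic energy, above the complex of the two partners.

How early or late is the transition state? At the transition state the two forming bonds stand, on average, at 32% of their change in bond order; under 40% counts as early and over 60% as late, so it is early; the per cent of the stretch measures something else, the place on the way.

Where do N5-C9 and N7-C6 stand near the close of the stretch in which they change? 96% of the way along the stretch of the path in which the bonds change, the electronic energy at B3LYP-D3(BJ)/def2-SVP in the gas phase lies 9.6 kcal/mol below the complex of the two partners; N5-C9 measures 1.68 Å (bond order 0.83), N7-C6 measures 1.54 Å (0.94). The point at 96% of that stretch is not the path's end: its energy stands 12.8 kcal/mol above the minimum at the product end of the path. The step comes out with a reaction energy of -22.4 kcal/mol at B3LYP-D3(BJ)/def2-SVP in the gas phase, in electronic energy, between the minima at the two ends of the path.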